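In `[H]/N=C/C1[O:4][CH:5]([CH3:1])[O:9]1` the carbon C5 belongs to a four-membered ring. Inside that ring it is bonded to the two oxygens O4 and O9, and both oxygens are joined to the same further ring carbon, which bears the imine side chain. Outside the ring C5 holds two things: the hydrogen H5 and the methyl carbon C1.

What has to happen for the products `[H]/N=C/C1O[C-]=[O+]1` and `C` to appear? The whole step is `[H]/N=C/C1[O:4][CH:5]([CH3:1])[O:9]1>>[H]/N=C/C1[O+:4]=[C-:5][O:9]1.[CH4:1]`. C5 gives up both of its outer partners. C5-H5 breaks and C5-C1 breaks, while C1-H5 forms, so the hydrogen and the methyl group leave joined to each other as methane. The ring carbon that stays is then drawn with a negative formal charge, and O4 with a positive one; the bond C5-O4, single in the reactant, rises to a double bond as drawn.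

Which atoms are tied up at the saddle point? C1, H5 and C5 make up a three-membered ring of reacting atoms there, and a bond that changes lies outside that ring, toward the oxygens.

How high is the barrier for pulling two groups off one carbon, and how far does the answer depend on the level that is asked? An energy needs its convention before it is told: the level is B3LYP-D3(BJ)/def2-SVP in the gas phase and the energies are given in electronic energy, unless something else is named; a barrier is counted from the minimum at the reactant end of the path.

The geometries of the saddle point and of the minima on either side come from that level alone, and the other levels are single points on them. For this elimination of methane, keeping the structures of the saddle point and of the minima on both sides as B3LYP-D3(BJ)/def2-SVP gave them, the barrier in electronic energy above the minimum at the reactant end of the path in the gas phase is 85.5 kcal/mol at B3LYP-D3(BJ)/def2-SVP, 90.8 kcal/mol at M06-2X/def2-TZVP and 90.3 kcal/mol at ωB97M-V/def2-TZVP.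

What does the step cost between its two end minima? The geometry's own level returns a 43.2 kcal/mol reaction energy in electronic energy between the minima at the two ends of the path at B3LYP-D3(BJ)/def2-SVP in the gas phase. Next comes a 42.0 kcal/mol reaction energy in electronic energy between the minima at the two ends of the path at M06-2X/def2-TZVP//B3LYP-D3(BJ)/def2-SVP in the gas phase. The remaining level yields a 39.7 kcal/mol reaction energy in electronic energy between the minima at the two ends of the path at ωB97M-V/def2-TZVP//B3LYP-D3(BJ)/def2-SVP in the gas phase.

What is the shift of the barrier against the geometry's own level? For the one, going from B3LYP-D3(BJ)/def2-SVP to M06-2X/def2-TZVP//B3LYP-D3(BJ)/def2-SVP, in electronic energy in the gas phase, raises the barrier, counted from the minimum at the reactant end of the path, by 5.4 kcal/mol. For the other, going from B3LYP-D3(BJ)/def2-SVP to ωB97M-V/def2-TZVP//B3LYP-D3(BJ)/def2-SVP, in electronic energy in the gas phase, raises the barrier, counted from the minimum at the reactant end of the path, by 4.8 kcal/mol.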